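Which groups sit on the reacting atoms of `C[C:5](=[O:9])[N:3](C)[Si:6](C)(C)C1OCCO1>>C/[C:5]([O:9][Si:6](C)(C)C1OCCO1)=[N:3]\C`? The left-hand molecule is a tertiary amide of acetic acid. C5 is its carbonyl carbon, and it bears a methyl group, the doubly bonded O9 and N3. N3 has three single bonds: to C5, to a methyl group and to Si6. O9 has C5 as its sole neighbour.

As drawn, from left to right, this step is a 1,3-shift of a silyl group from nitrogen to oxygen.

What does Si6 bear besides N3? It carries two methyl groups and one ring substituent. That substituent is a saturated five-membered ring of three carbons and two oxygens, joined to silicon through the carbon that stands between the two oxygens. The ring and all four methyl groups appear unchanged on both sides of the arrow, and both molecules are neutral as drawn, with no formal charges. The two structures are isomers.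

Which bonds change? In the reactant the four atoms form the chain O9, C5, N3, Si6, and silicon is bonded at one end of that chain. The Si6-O9 bond forms and the Si6-N3 bond breaks. N3-C5 rises to a double bond, and C5-O9 drops to a single bond.

What is new in the right-hand molecule? O9 now bears silicon, with its ring substituent and two methyl groups, and N3 bears a methyl group and a double bond to C5.

The geometries come from B3LYP-D3(BJ)/def2-SVP; the barriers, electronic energies in the gas phase, count from the reactant at its lowest located minimum. This step's barrier reads 15.6 kcal/mol at M06-2X/def2-TZVP and 14.4 kcal/mol at ωB97M-V/def2-TZVP, a move by -1.2 kcal/mol. Over 92 steps of the class, computed alike, that change has a median of -1.3 kcal/mol; its middle eight tenths run from -1.7 kcal/mol to -0.8 kcal/mol: this step lies inside that span. A next step of this class computed alike: its barrier at M06-2X/def2-TZVP plus the class's median, give or take 0.5 kcal/mol, is what to expect at ωB97M-V/def2-TZVP: it held in eight of ten or more of these steps. This step's own sum, 14.3 kcal/mol, misses its barrier at ωB97M-V/def2-TZVP by 0.1 kcal/mol: within the allowance; without the median added the miss is 1.2 kcal/mol; this step is itself among the 92 steps counted.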